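Which bonds change when this allyl aryl ether, with a trifluoromethyl group on its ring, rearranges, and how high is the barrier of the step?

The answer starts from the reaction as drawn: `FC(F)(F)c1c[cH:11][cH:7][cH:1][c:9]1[O:5][CH2:8][CH:3]=[CH2:2]>>FC(F)(F)C1=C[CH:11]=[CH:7][C@@H:1]([CH2:2][CH:3]=[CH2:8])[C:9]1=[O:5]`. On the left, ring carbon C9 carries O5, and O5 carries the allyl chain. The methylene carbon C8 of that chain is joined to C3, and C3 is double-bonded to the terminal carbon C2. One ring neighbour of C9 is the carbon that bears the trifluoromethyl group. The other neighbour is C1, which bears a hydrogen. The ring continues from C1 through C7 and C11, each with its own hydrogen.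

On the right, C1 bears its hydrogen and also the allyl chain, and C9 is a ketone carbon. So O5-C8 breaks and C1-C2 forms, which makes this a Claisen rearrangement. The chain arrives with its ends swapped: C8, the methylene on oxygen in the ether, is the terminal alkene carbon of the product, and C2, the terminal alkene carbon of the ether, is the methylene on C1.

The other bonds follow from the drawing. C9-O5 rises to a double bond. In the chain, C8-C3 rises to a double bond and C3-C2 drops to a single bond. In the ring, C1-C9 and C1-C7 each drop to a single bond, and C7-C11 rises to a double bond. The carbon ring remains six-membered and is now a cyclohexadienone with a stereocentre at C1. The trifluoromethyl group stays on its carbon, which is double-bonded to the unlabelled ring carbon beside C11.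

At the saddle point, C1, C2, C3, C8, O5 and C9 form a six-membered ring with a boat shape, and C1-C7 and C7-C11 lie outside that ring.

No structure was relaxed in a solvent: each number there rests on single points at the gas-phase geometries and is set against the gas phase; energies are electronic, at B3LYP-D3(BJ)/def2-SVP, the barrier counted from the minimum at the reactant end of the path; 0.5 kcal/mol or less counts as about the same.

The calculation gives a barrier of 35.6 kcal/mol in the gas phase for this step.

With the conductor-like model, acetonitrile lowers the barrier by 2.4 kcal/mol; toluene lowers it by 1.2 kcal/mol.

With SMD, acetonitrile lowers the barrier by 1.9 kcal/mol; toluene lowers it by 0.8 kcal/mol.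

Which of the two continuum models is used, the conductor-like one or SMD, moves the barrier by no more than 0.5 kcal/mol for either solvent.

The charges are IAO charges.

The labelled atoms are the ring carbons C1, C7, C9 and C11, the oxygen O5 and the allyl carbons C2, C3 and C8, and the bonds that change at them are C1-C2, O5-C8, C9-O5, C8-C3, C1-C9, C3-C2, C1-C7 and C7-C11.

The labelled atoms bear 0.21 e more charge, whatever its sign, at the transition state than at the reactant end of the path.

In every 100 steps computed alike whose labelled atoms bear over 0.10 e more charge, signs aside, at the transition state, acetonitrile in the conductor-like model lowers the barrier in 64, raises it in 16 and leaves it about the same in 20: this step belongs to the 64 with the lower barrier; in SMD acetonitrile lowers this step's barrier.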